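Start with the groups that sit on the reacting atoms; you can read them straight off the drawing: `CC(=O)[C:1]#[N+:9][O-:8].CC(C)O[CH:2]=[CH2:6]>>CC(=O)[C:1]1=[N:9][O:8][C@@H:2](OC(C)C)[CH2:6]1`. The step drawn here, read from left to right, is a 1,3-dipolar cycloaddition of a nitrile oxide to an alkene.

Take the left-hand molecule, `CC(=O)[C:1]#[N+:9][O-:8]`. What does C1 carry? It has an acetyl group, a carbonyl carbon with a methyl group on it, and a triple bond to N9. N9 bears a formal positive charge, and O8, the terminal oxygen on N9, bears a formal negative charge. Now the partner, `[CH2:6]=[CH:2]OC(C)C`. Its double bond joins C2 and C6. C6 is a methylene end with two hydrogens. C2 has one hydrogen and an oxygen, and that oxygen carries an isopropyl group, so you have an ether oxygen directly on the alkene carbon.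

Which bonds change? Two bonds form: C1-C6, from the acetyl-bearing carbon to the methylene end, and O8-C2, from the oxygen end to the carbon with the isopropoxy group. C1-N9 drops from a triple to a double bond, and C6-C2 drops to a single bond. At the saddle point C1, N9, O8, C2 and C6 form a ring of five atoms.

What is new in the product, `CC(=O)[C:1]1=[N:9][O:8][C@@H:2](OC(C)C)[CH2:6]1`? You now have a ring of five atoms, closed by the two new bonds, with nitrogen and oxygen as neighbours in it. The formal charges are gone. C1 is a ring carbon that keeps the acetyl group, and C2 bears the isopropoxy group, O8 and one hydrogen, as a stereocentre drawn in one configuration.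

Barriers from the separated molecules, in electronic energy, in the gas phase, on geometries optimised at B3LYP-D3(BJ)/def2-SVP. From M06-2X/def2-TZVP to ωB97M-V/def2-TZVP this step's barrier goes from 8.4 kcal/mol to 6.8 kcal/mol: by -1.6 kcal/mol. Of its class 1,453 steps are computed alike: for them that move has a median of -3.1 kcal/mol, and eight of ten lie between -3.7 kcal/mol and -2.2 kcal/mol: this step lies over the upper end of that span. In eight of ten or more of these steps the class's median, added to the barrier at M06-2X/def2-TZVP, gave the barrier at ωB97M-V/def2-TZVP to within 0.9 kcal/mol: on a next step of the class computed alike allow for that much. On this step itself 8.4 kcal/mol with the median added gives 5.3 kcal/mol, 1.5 kcal/mol from the 6.8 kcal/mol at ωB97M-V/def2-TZVP: outside that allowance.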